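The (methoxycarbonyl)methyl member: `COC(=O)C[N-:3]/[N+:7](C)=[N:4]/C.C[CH:8]=[CH2:1]>>COC(=O)C[N:3]1[N:7](C)[N:4](C)[CH2:1][C@@H:8]1C`. The trifluoroacetyl member: `C/[N:4]=[N+:7](\C)[N-:3]C(=O)C(F)(F)F.C[CH:8]=[CH2:1]>>C[N:4]1[N:7](C)[N:3](C(=O)C(F)(F)F)[C@@H:8](C)[CH2:1]1`. One class holds both reactions shown: taken from left to right as drawn, either one is a 1,3-dipolar cycloaddition of an azimine to an alkene.

The same in both members: the alkene on the left, with C1 as its methylene end and C8 as the carbon carrying a methyl group, and an azimine chain N3, N7, N4 in which N7 and N4 each carry a methyl group. In that chain N4-N7 is drawn as the double bond, N7 has the positive formal charge and N3 the negative one. The right-hand side is one neutral molecule in each member, a five-membered ring running N3, N7, N4, C1, C8 and closing back on N3. Two bonds are new, for both reactions alike: N4-C1 and N3-C8. N4-N7 drops to a single bond, and so does C1-C8.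

The one changed group is the substituent on N3. In the (methoxycarbonyl)methyl member it is a methylene carbon bearing an ester group, bonded to N3 through that methylene carbon. In the trifluoroacetyl member it is a carbonyl bearing a trifluoromethyl group, bonded to N3 through the carbonyl carbon. On each side of each reaction the group sits directly on N3, an atom that gains a ring bond to C8.

A reaction energy is, for both members, the difference between the separate, relaxed molecules of the two sides, left-hand side subtracted from right-hand side; what is compared throughout is the electronic reaction energy at B3LYP-D3(BJ)/def2-SVP; the structures of reactants and products were optimised once, in the gas phase, and both media use them; reaction energies are ranked with their signs, the more negative being the lower, and not ranked at 1.0 kcal/mol or less apart. Taken in the gas phase, the reaction energy is -32.5 kcal/mol in the (methoxycarbonyl)methyl member's case and -49.9 kcal/mol in the trifluoroacetyl member's: the trifluoroacetyl member is lower in reaction energy by 17.4 kcal/mol. The reaction energies in a conductor-like polarizable continuum model of toluene are -30.3 kcal/mol (the (methoxycarbonyl)methyl member) and -46.2 kcal/mol (the trifluoroacetyl member): a difference of 15.9 kcal/mol, and the trifluoroacetyl member lies lower. Subtracting the (methoxycarbonyl)methyl member's reaction energy from the trifluoroacetyl member's gives the energy of a formal exchange: the trifluoroacetyl member's reaction forwards, the (methoxycarbonyl)methyl member's backwards. The step from the gas phase to the conductor-like model of toluene changes the reaction energy of the (methoxycarbonyl)methyl member by +2.2 kcal/mol and that of the trifluoroacetyl member by +3.7 kcal/mol; the difference between the two changes by 1.5 kcal/mol, from -17.4 kcal/mol to -15.9 kcal/mol. For this class the count runs over 289 pairs, which draw on 214 reactions: a pair's difference changes by a median of 0.5 kcal/mol, against 3.3 kcal/mol for a reaction energy alone, both as sizes; in eight pairs out of ten the change is 0.9 kcal/mol or less; a lower member is named in the gas phase in 224 pairs; in the conductor-like model of toluene that member stays lower in 207, gives way in none, and the call is too close in 17; that count includes this pair. For a pair of the class that was not counted, estimate the difference in the conductor-like model of toluene by the one in the gas phase; eight times out of ten the two lie within 0.9 kcal/mol; the lower member stays the lower in 207 of 224 pairs that can be ranked; one reaction energy alone shifts by 3.3 kcal/mol in the median, at least double the 0.5 kcal/mol of a difference; agreement between the two settings is counted; the accuracy of the continuum model is a separate matter. This pair's own difference changes by 1.5 kcal/mol between the two settings, outside the rule's 0.9 kcal/mol; the trifluoroacetyl member stays the lower member, in the gas phase and in the conductor-like model of toluene.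

How often such an estimate holds was counted on some computed cases of the class; for further cases it may hold less often.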